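Start with what the forecaster had in hand, and what it lacked. It had the drawn reactant `N#[C:8][NH:7]N[CH:5]=[O:1]`, the drawn product `N#[C:8][O:1][CH:5]1N[NH:7]1`, and the list of bonds that change. It had no energy, no length and no bond order. You are in the same position for the next few minutes, so look at the drawings with me.

What has to happen? N7 carries the cyano carbon C8 in the reactant, and the formyl carbon C5 carries the doubly bonded oxygen O1. In the product the cyano group sits on O1. The bond N7-C8 breaks. The bond C8-O1 forms. The bond N7-C5 forms, and with the nitrogen between N7 and C5 it makes a three-membered ring in the drawn product. The bond C5-O1 drops to a single bond.

Now the reasoning from the drawings alone. The forecaster reasoned that all the changes would happen in one motion. It thought the cyano group should be a poor migrating group, and it expected the bond from nitrogen to the cyano carbon to be costly to give up. The forecaster judged that the small ring with two neighbouring nitrogens would be high in energy, so it expected the product to lie above the reactant and the barrier to be high. The forecaster argued that a step of this kind should have a late transition state. It expected the new carbon-oxygen contact to be partly made there, and it expected the ring-closing nitrogen-carbon contact to be the longer of the two.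

How is the height counted? In what follows, barriers are counted from the minimum at the reactant end of the path; unless something else is named they are given in electronic energy, in the gas phase, at B3LYP-D3(BJ)/def2-SVP. The climb out of the reactant comes out as an 88.6 kcal/mol barrier in electronic energy above the minimum at the reactant end of the path at B3LYP-D3(BJ)/def2-SVP in the gas phase. Set side by side with that number, the blind forecast of 58.0 kcal/mol for the barrier in electronic energy above the minimum at the reactant end of the path at B3LYP-D3(BJ)/def2-SVP in the gas phase came out 30.6 kcal/mol too low. The other end of the path lies at a 42.0 kcal/mol reaction energy in electronic energy between the minima at the two ends of the path at B3LYP-D3(BJ)/def2-SVP in the gas phase.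

Next, the geometry at the top. You have four reacting atoms to look at, N7, C5, O1 and C8, and at the saddle point they close a ring of four. Take the ring-closing contact: the optimised structure has N7-C5 measuring 1.48 Å at the transition state, against N7-C5 measuring 1.41 Å at the product end of the path. On this distance, the blind forecast of 1.95 Å for N7-C5 at the transition state came out 0.47 Å too long. What about the contact that carries the cyano group to oxygen? There the calculation finds C8-O1 measuring 1.61 Å. The forecast of 1.85 Å for C8-O1 came out 0.24 Å too long. The bond that is being given up shows N7-C8 measuring 1.57 Å, where it began as N7-C8 measuring 1.34 Å at the reactant end of the path.

How far has each bond come? One convention is needed here: by bond order is meant the Wiberg bond order in the IAO basis, by charge the IAO charge. By that count, N7-C5 has made 81% of its change in bond order at the transition state, and C8-O1 has made 54% of its change in bond order. For the breaking bond, N7-C8 has made 38% of its change in bond order. Put the ring closure beside the cyano transfer and at the transition state, N7-C5 is further along than C8-O1. The same holds along the whole route, where along the path N7-C5 changes before C8-O1 and along the path N7-C5 changes before N7-C8. The overall figure is this: on average the three forming and breaking bonds stand at 58% of their change in bond order at the transition state. Where, then, does the saddle point sit between the two ends? As to its position, the blind forecast that the transition state would be late does not hold: the transition state is central. On the same geometries the more reliable ωB97M-V/def2-TZVP gives this step a barrier of 81.8 kcal/mol and a reaction energy of +35.0 kcal/mol.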